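Which bonds have to break in `Fc1cc(F)cc([C:5]2=[CH:4][C@@H:1]3O[C@H:6]2[CH:7]=[CH:8]3)c1>>Fc1cc(F)cc([C:5]#[CH:4])c1.o1[cH:1][cH:8][cH:7][cH:6]1`, and what barrier does the calculation find for that step?

Two bonds have to break, C1-C4 and C6-C5, and none has to form. The step drawn here, read from left to right, is a retro-Diels-Alder loss of an alkyne from a 7-oxanorbornadiene to a furan.

Look at the reactant with its labels, `Fc1cc(F)cc([C:5]2=[CH:4][C@@H:1]3O[C@H:6]2[CH:7]=[CH:8]3)c1`. It is a bicycle of six carbons and one oxygen. C1 and C6 are the bridgeheads, and each bears one hydrogen. Three bridges join them: the oxygen atom, the pair C4 and C5, and the pair C7 and C8. Each pair is drawn with a double bond. The six carbons make up a six-membered ring, and the oxygen spans it from C1 to C6, closing two five-membered rings, one through C4 and C5, the other through C7 and C8.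

The only substituent stands on C5: a phenyl ring with two fluorine atoms, each meta to the carbon attached to C5. C4 bears a hydrogen, and so do C7 and C8. The bond C6-C5 therefore ends at the carbon with the aryl group, and C1-C4 ends at the carbon with the hydrogen. Both carbon-oxygen bonds of the bridge stay in place, and the fluorine atoms stay on their ring.

With C1-C4 and C6-C5 broken, the pair C4 and C5 leaves as a separate molecule: C5-C4 rises to a triple bond, with a terminal hydrogen on C4 and the aryl group on C5. In the other product, C1-C8 and C7-C6 each rise to a double bond and C8-C7 drops to a single bond, so the ring of oxygen, C1, C8, C7 and C6 is a furan.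

Barriers from the reactant at its lowest located minimum, in electronic energy, in the gas phase, on geometries optimised at B3LYP-D3(BJ)/def2-SVP. 35.0 kcal/mol at B3LYP-D3(BJ)/def2-SVP, 33.3 kcal/mol at B3LYP-D3(BJ)/def2-TZVP: this step's barrier moves by -1.7 kcal/mol between the two. The class's own record, 153 steps computed alike: a median move of -1.6 kcal/mol, eight of ten from -2.4 kcal/mol to -1.2 kcal/mol: this step lies inside that span. In eight of ten or more of these steps the class's median, added to the barrier at B3LYP-D3(BJ)/def2-SVP, gave the barrier at B3LYP-D3(BJ)/def2-TZVP to within 0.8 kcal/mol: on a next step of the class computed alike allow for that much. Held against this step: the sum, 33.4 kcal/mol, lies 0.1 kcal/mol from the barrier at B3LYP-D3(BJ)/def2-TZVP, 33.3 kcal/mol: inside the allowance. On the same geometries the more reliable ωB97M-V/def2-TZVP gives this step a barrier of 41.5 kcal/mol.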